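Which bonds have to be made and broken in `C1CCC([C:2](=[O:4])[SiH3:7])C1>>C1CCC([C:2][O:4][SiH3:7])C1`? Si7-O4 forms and Si7-C2 breaks, and C2-O4 drops to a single bond.

As drawn, from left to right, this step is a 1,2-shift of silicon from carbon to oxygen in an acylsilane.

What is the reactant? It is `[O:4]=[C:2]([SiH3:7])C1CCCC1`, a cyclopentane ring with one substituent. That substituent is the carbonyl carbon C2, double-bonded to O4 and single-bonded to Si7. Si7 carries three hydrogens, and O4 has C2 as its one partner.

What is the product? It is `[SiH3:7][O:4][C:2]C1CCCC1`, a carbene with C2 as the carbene carbon. Both structures are drawn neutral. C2 has two bonds, one to the ring and one to O4. O4 stands between C2 and Si7.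

Barriers are heights above the reactant at its lowest located minimum; the structures are the gas-phase ones throughout, and a solvent model is laid on them in single-point calculations; all barriers rest on electronic energies from B3LYP-D3(BJ)/def2-SVP.

In the gas phase this step's barrier is 37.6 kcal/mol; in a conductor-like polarizable continuum model of toluene it is 38.0 kcal/mol: the change of medium shifts the barrier by +0.4 kcal/mol.

Among the steps counted for the class, 105 in all, eight of ten shifts lie from +0.1 kcal/mol to +0.9 kcal/mol, around a median of +0.5 kcal/mol; this step, itself counted, lies within that span.

When a further step of the class is taken up, the barrier in the conductor-like model of toluene is estimated as the one in the gas phase plus 0.5 kcal/mol, plus or minus 0.4 kcal/mol, the span's greatest distance from the median; what the margin covers is the shift's spread among the counted steps, not a model's error; at 0.4 kcal/mol the margin is over half of the median's 0.5 kcal/mol: the rule says which way the barrier shifts rather than how far.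

For the step at hand, 37.6 kcal/mol plus 0.5 kcal/mol gives 38.1 kcal/mol; in the conductor-like model of toluene the calculation finds 38.0 kcal/mol; the two lie 0.1 kcal/mol apart, inside the margin; with nothing added the gap would be 0.4 kcal/mol. On the same geometries the more reliable ωB97M-V/def2-TZVP gives this step a gas-phase barrier of 29.9 kcal/mol.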